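`N#C[C:1]1=[CH:6]C[CH:3]=[CH:9]1.N#C[C:7]#[CH:5]>>N#C[C:1]1=[CH:9][C@@H:3]2C[C@H:6]1[CH:5]=[C:7]2C#N`

`C[C:1]1=[CH:6]C[CH:3]=[CH:9]1.N#C[C:7]#[CH:5]>>C[C:1]1=[CH:9][C@H:3]2C[C@@H:6]1[CH:5]=[C:7]2C#N`

The two reactions drawn here belong to one class: read from left to right, each is a Diels-Alder reaction with an alkyne as the dienophile.

The single change between the two structures is the group on C1: the cyano member carries a cyano group there, and the methyl member carries a methyl group. In each member the diene is a substituted cyclopentadiene, a five-membered ring with double bonds between C1 and C6 and between C3 and C9, and a methylene carbon linking C3 to C6. The alkyne is cyanoacetylene in both members, with a hydrogen on C5 and a cyano group on C7.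

Two bonds form, C6-C5 and C3-C7, and no atom loses its link to a neighbour. C6-C1 and C9-C3 each drop to a single bond, C1-C9 rises to a double bond, and the triple bond C5-C7 becomes a double bond. C1 forms no new bond itself. It is an inner carbon of the diene, and its group sits next to C6, an atom that does gain one.

Each product is a bicyclic diene, a norbornadiene. Its six-membered ring runs through C1, C9, C3, C7, C5 and C6, and the methylene carbon bridges C3 and C6. The varied group stays on C1, and the cyano group from the alkyne stays on C7.

At 1.0 kcal/mol or less a gap counts as too close to call; the geometries come from the gas phase for both media; both members' barriers are counted from the separated molecules; all barriers here are electronic energies from one level, B3LYP-D3(BJ)/def2-SVP.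

In the gas phase, the cyano member has a barrier of 10.8 kcal/mol and the methyl member one of 9.5 kcal/mol: the two lie 1.3 kcal/mol apart, and the methyl member has the lower barrier.

In a conductor-like polarizable continuum model of toluene the barrier is 10.7 kcal/mol for the cyano member and 8.9 kcal/mol for the methyl member; the methyl member's is the lower by 1.8 kcal/mol.

From the gas phase to the conductor-like model of toluene the cyano member's barrier moves by -0.1 kcal/mol and the methyl member's by -0.6 kcal/mol; the gap between the two, counted as the methyl member's barrier less the cyano member's, changes from -1.3 kcal/mol to -1.8 kcal/mol, by 0.5 kcal/mol.

Across 95 counted pairs of 130 reactions in this class, a gap moves by 0.2 kcal/mol in the median where a barrier moves by 0.5 kcal/mol (sizes alone), and by 0.4 kcal/mol or less in eight pairs of ten; among the 60 pairs with a called gap in the gas phase the order is the same in the conductor-like model of toluene for 58, the other way round for none and too close to call for 2; this pair is one of those counted.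

If a further pair of this class is in question, take the gap in the gas phase as the estimate of the gap in the conductor-like model of toluene, usually to within 0.4 kcal/mol; against a gap's 0.2 kcal/mol, a barrier's own median move is 0.5 kcal/mol: twice as much or more; the 0.4 kcal/mol comes from the spread of the gaps' moves and says nothing of the error of the continuum model.

Worked on this pair: a move of 0.5 kcal/mol, beyond the allowance of 0.4 kcal/mol; and the order stands: the lower barrier is the methyl member's in the gas phase and in the conductor-like model of toluene.

How often such an estimate holds was counted on some computed cases of the class; for further cases it may hold less often.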